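Which groups sit at the reacting atoms? In the dienophile `O=C/[CH:6]=[CH:3]/Cl`, C6 carries the aldehyde group and C3 carries the chlorine. The diene is `[CH2:7]=[CH:9][C:8](=[CH2:4])C` in the methyl member and `[CH2:7]=[CH:9][C:8](=[CH2:4])OC(C)=O` in the acetoxy member. Its two ends are the methylene carbons C4 and C7, and the group that varies stands on C8. C8 is at neither end of a new bond, but it stands next to C4, and C4 must bond to C6. The second new bond is C7-C3. The reacting atoms form a ring of six atoms in an endo approach, with the aldehyde group s-cis to the C3-C6 double bond.

What should the change from methyl to acetoxy do? The forecaster expected both groups to donate into the diene. It reasoned that the oxygen of the acetoxy group would bring a small electronic advantage, and that the ester carbonyl would withdraw some of it. The forecaster pictured the aldehyde oxygen close to the group on C8. It reasoned that the oxygen atoms of the two groups should repel each other, and that the acetoxy group should also get in the way of the approach at C4. The forecaster concluded that these costs would outweigh the advantage, and that the methyl member would have the lower barrier.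

What happens to the barrier? What follows is electronic energy at ωB97M-V/def2-TZVP on geometries from B3LYP-D3(BJ)/def2-SVP in the gas phase wherever nothing else is named, with each barrier counted from the separated molecules. The blind forecast that the methyl member would have the lower barrier does not hold: the barrier in electronic energy above the separated molecules at ωB97M-V/def2-TZVP//B3LYP-D3(BJ)/def2-SVP in the gas phase for the acetoxy member, 16.1 kcal/mol, is lower than that for the methyl member, 17.2 kcal/mol. The size of the gap: the blind forecast of 1.5 kcal/mol for the gap by which the methyl member would lie below the other, both barriers taken in electronic energy above the separated molecules at ωB97M-V/def2-TZVP//B3LYP-D3(BJ)/def2-SVP in the gas phase, came out 2.6 kcal/mol too large. Read from one member to the other, the barrier in electronic energy above the separated molecules at ωB97M-V/def2-TZVP//B3LYP-D3(BJ)/def2-SVP in the gas phase of the acetoxy member lies 1.1 kcal/mol below that of the methyl member.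

What do the transition states look like at the changed end of the diene? The bond to ask about is C4-C6, which ends at the carbon beside the changed group. C4-C6 at the transition state of the methyl member, 2.49 Å, is longer than that bond at the transition state of the acetoxy member, 2.44 Å.

How far has each new bond come? Bond orders are Wiberg bond orders in the IAO basis, at B3LYP-D3(BJ)/def2-SVP. The two members are about the same in the C7-C3 distance, the share of its change in bond order that C7-C3 has made and the share of its change in bond order that C4-C6 has made, all at the transition state. Each member also has its own balance between its two new bonds. At the transition state of the methyl member, C4-C6 is less advanced than C7-C3, and at the transition state of the acetoxy member, C7-C3 is further along than C4-C6.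

Where on the path does the saddle point sit? The transition state is early in both members.

Where does the step end? The drawn products carry a six-membered ring in which C9-C8 rises to a double bond, while C3-C6, C7-C9 and C8-C4 drop to single bonds. The group on C8 stays in place on that ring. The reaction energy in electronic energy between the separate, relaxed molecules of the two sides at ωB97M-V/def2-TZVP//B3LYP-D3(BJ)/def2-SVP in the gas phase for the acetoxy member, -50.6 kcal/mol, is lower than that for the methyl member, -47.9 kcal/mol.

One further pair of barriers comes from the method that supplied the geometries: the barrier in electronic energy above the separated molecules at B3LYP-D3(BJ)/def2-SVP in the gas phase for the methyl member, 9.8 kcal/mol, and that for the acetoxy member, 9.1 kcal/mol, are about the same.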